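What barrier does this step have, where does it stand among the steps of its class, and what allowance does it give for a next step of that class?

In the step `[H]/[O+:6]=[C-:8]/[CH:7](O)/[C:9](N)=C\C>>C/C=[C:9](N)\[C:8]([OH:6])=[CH:7]\O`, a hydroxyl group and a hydrogen sit on C7, an amino group and a double bond to a methyl-bearing carbon sit on C9, and C8 is bonded to O6 and C7 alone. A carbon-carbon bond forms, a carbon-carbon bond breaks, a carbon-carbon single bond becomes a double bond and a carbon-oxygen double bond becomes a single bond: this step and the other members of its class, steps that start from one molecule, taken from a public data set and computed anew, share this pattern of bonds. Membership goes by the changing bonds and by which of them share an atom, not by what else the molecule bears; the largest member has 10 non-hydrogen atoms.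

The reactant is an open chain: C8 stands at one end, joined to C7, and C7 is joined to the alkenyl carbon C9. O6 bears a hydrogen and a formal positive charge, and its double bond leads to C8, which bears a formal negative charge. In the step, C9 passes from C7 to C8: C8-C9 forms and C9-C7 breaks. C8-O6 drops to a single bond, and C8-C7 rises to a double bond. At the saddle point three of the four labelled atoms, C7, C8 and C9, form a ring, and O6 lies outside it. The product is uncharged as drawn: O6 is a hydroxyl group on C8, and the double bonds at C8 and C9 stand next to each other, joined by the new bond.

Both barriers are electronic energies in the gas phase, counted from the minimum at the reactant end of the path, on geometries from B3LYP-D3(BJ)/def2-SVP. +2.3 kcal/mol: by so much this step's barrier moves from B3LYP-D3(BJ)/def2-SVP, 13.8 kcal/mol, to ωB97M-V/def2-TZVP, 16.1 kcal/mol. Eight of ten of the 62 steps of its class computed alike show a move between +0.4 kcal/mol and +3.7 kcal/mol, with a median of +2.4 kcal/mol: this step lies inside that span. In eight of ten or more of these steps the class's median, added to the barrier at B3LYP-D3(BJ)/def2-SVP, gave the barrier at ωB97M-V/def2-TZVP to within 2.0 kcal/mol: on a next step of the class computed alike allow for that much. If nothing is added, this step's barrier at B3LYP-D3(BJ)/def2-SVP is 2.3 kcal/mol off the one at ωB97M-V/def2-TZVP; the sum with the median, 16.2 kcal/mol, is 0.1 kcal/mol off, within the allowance. The 62 steps counted include this step.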